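Student: How high is the barrier when the bond shared by the two small rings of `C=NC12C=NC1(C)N2` opens, and what does the saddle point look like?

Tutor: Let us begin where a forecaster began who saw only the drawn structures. The forecaster thought at once of the two small rings sharing one bond. In the labelled structure `C=N[C:6]12N[C:3]1(C)[N:8]=[CH:4]2`, C6 and C3 are joined to each other and both are joined to the ring nitrogen that carries a hydrogen, which closes a three-membered ring. The same two carbons are also linked through C4 and N8, which closes a four-membered ring. When C6-C3 breaks, the two small rings merge into the single five-membered ring of `C=N[c:6]1[nH][c:3](C)[n:8][cH:4]1`.

The forecaster reasoned that opening both small rings and gaining a delocalised five-membered ring should release a great deal of energy. It reasoned further that a scission of this kind would still carry an orbital-symmetry penalty, so that a real barrier should remain. The forecaster argued that the lone pair of the ring nitrogen could feed into the stretching bond. It thought that the substituents on C6 and C3 would steady whatever character develops on these carbons, and that N8 should soften the symmetry restriction. The barrier was therefore expected to stay below that of an all-carbon relative. From the large release of energy the forecaster inferred that the transition state should be early, and that the central bond would need only a partial stretch to reach it.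

Now to the calculation, starting with the geometry. The optimised path shows C6-C3 at 1.50 Å at the reactant end of the path and C6-C3 at 1.83 Å at the transition state. On that distance, the forecast of 1.90 Å for C6-C3 is 0.07 Å longer than the calculated value and counts as a hit.

The next question is the height of the climb. A word on conventions: energies are given in electronic energy at M06-2X/def2-TZVP//B3LYP-D3(BJ)/def2-SVP in the gas phase, unless something else is named, and a barrier is counted from the minimum at the reactant end of the path. For the opening of the shared bond the computation yields a 14.8 kcal/mol barrier in electronic energy above the minimum at the reactant end of the path at M06-2X/def2-TZVP//B3LYP-D3(BJ)/def2-SVP in the gas phase. The blind forecast of 17.0 kcal/mol for the barrier in electronic energy above the minimum at the reactant end of the path at M06-2X/def2-TZVP//B3LYP-D3(BJ)/def2-SVP in the gas phase lies 2.2 kcal/mol over the calculated value. The other end of the path is reached with a -77.8 kcal/mol reaction energy in electronic energy between the minima at the two ends of the path at M06-2X/def2-TZVP//B3LYP-D3(BJ)/def2-SVP in the gas phase, and the path has a single stage.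

What remains is how far the bonding has come at the saddle point. For what follows, the bond orders are of Wiberg's kind, in the IAO basis and the charges are IAO charges, at B3LYP-D3(BJ)/def2-SVP. The breaking bond appears with a bond order of 0.39 for C6-C3 at the transition state, and C6-C3 has made 61% of its change in bond order. Around the ring one finds a bond order of 1.12 for C6-C4, a bond order of 1.67 for C4-N8 and a bond order of 1.02 for C3-N8. The two carbons can also be followed by their charges: there is C6 with a charge of 0.12 e at the reactant end of the path and C6 with a charge of 0.04 e at the transition state. Its neighbour is C3 with a charge of 0.25 e at the reactant end of the path and C3 with a charge of 0.38 e at the transition state. As to the place of the saddle point along the path, the blind forecast that the transition state would be early does not hold: the saddle point is late.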